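Question: what does "the barrier" mean for the step `O=[C:9]1[C@@H:4]2[C@H](F)C[C@@H:7]([CH:2]=[CH:6]2)[O:5]1>>O=[C:9]=[O:5].F[C@@H]1C[CH:7]=[CH:2][CH:6]=[CH:4]1`, and how high is it?

Answer: start from the reactant as drawn. C4 carries the carbonyl carbon C9 and stands next to the carbon that bears the fluorine. C7 carries the ring oxygen O5 and stands next to a methylene group. The double bond C2=C6 links C7 and C4 along the other bridge. C4-C9 and C7-O5 break, and C9 leaves with both its oxygens as carbon dioxide. O5-C9 rises to a double bond. C4-C6 and C2-C7 rise to double bonds, while C6-C2 drops to a single bond, so a ring of six carbons remains. As drawn, from left to right, this step is a retro-Diels-Alder loss of carbon dioxide from the bicyclic adduct of a 2-pyrone and an alkene.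

The forecaster reasoned that stable carbon dioxide and a new conjugated diene would make the step clearly release energy. It reasoned that a weak carbon-oxygen bond and so stable a leaving fragment would keep the barrier beneath that of a hydrocarbon counterpart.

For the numbers that come now, energies are given in electronic energy at ωB97M-V/def2-TZVP//B3LYP-D3(BJ)/def2-SVP in the gas phase and a barrier is counted from the reactant at its lowest located minimum, unless something else is named. The saddle point lies at a barrier of 38.6 kcal/mol at ωB97M-V/def2-TZVP//B3LYP-D3(BJ)/def2-SVP in the gas phase, in electronic energy, above the reactant at its lowest located minimum. The blind forecast of 30.0 kcal/mol for the barrier in electronic energy above the reactant at its lowest located minimum at ωB97M-V/def2-TZVP//B3LYP-D3(BJ)/def2-SVP in the gas phase came out 8.6 kcal/mol too low.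

The same saddle point can be quoted in other kinds of energy. With the zero-point term, the calculation has a barrier of 36.0 kcal/mol at ωB97M-V/def2-TZVP//B3LYP-D3(BJ)/def2-SVP in the gas phase, in electronic energy with zero-point energy, above the reactant at its lowest located minimum. The enthalpy scale shows a barrier of 36.4 kcal/mol at ωB97M-V/def2-TZVP//B3LYP-D3(BJ)/def2-SVP in the gas phase, in enthalpy, above the reactant at its lowest located minimum.

The free energy of activation is the difference in Gibbs free energy between the transition state and the reactant, the quantity that enters a rate.

The harmonic treatment yields a barrier of 35.5 kcal/mol at ωB97M-V/def2-TZVP//B3LYP-D3(BJ)/def2-SVP in the gas phase, in free energy (harmonic, 1 atm), above the reactant at its lowest located minimum. Its other standard state yields a barrier of 35.5 kcal/mol at ωB97M-V/def2-TZVP//B3LYP-D3(BJ)/def2-SVP in the gas phase, in free energy (harmonic, 1 M), above the reactant at its lowest located minimum. Treating the low modes after Grimme brings a barrier of 35.6 kcal/mol at ωB97M-V/def2-TZVP//B3LYP-D3(BJ)/def2-SVP in the gas phase, in free energy (low modes after Grimme, 1 atm), above the reactant at its lowest located minimum, and the other standard state brings a barrier of 35.6 kcal/mol at ωB97M-V/def2-TZVP//B3LYP-D3(BJ)/def2-SVP in the gas phase, in free energy (low modes after Grimme, 1 M), above the reactant at its lowest located minimum.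

The level of theory is the next thing to vary. Here, level after level on the same structures (the saddle point and the minima on both sides, from B3LYP-D3(BJ)/def2-SVP), the barrier in electronic energy above the reactant at its lowest located minimum in the gas phase reads 31.6 kcal/mol at B3LYP-D3(BJ)/def2-SVP, 29.3 kcal/mol at B3LYP-D3(BJ)/def2-TZVP, 39.1 kcal/mol at M06-2X/def2-TZVP, 36.1 kcal/mol at ωB97X-D/6-311+G(d,p) and 38.6 kcal/mol at ωB97M-V/def2-TZVP. Starting from the geometry's own level, in electronic energy in the gas phase, the change from B3LYP-D3(BJ)/def2-SVP to B3LYP-D3(BJ)/def2-TZVP//B3LYP-D3(BJ)/def2-SVP lowers the barrier, counted from the reactant at its lowest located minimum, by 2.3 kcal/mol. With the other two functionals, in electronic energy in the gas phase, the change from B3LYP-D3(BJ)/def2-SVP to M06-2X/def2-TZVP//B3LYP-D3(BJ)/def2-SVP raises the barrier, counted from the reactant at its lowest located minimum, by 7.5 kcal/mol, and in electronic energy in the gas phase, the change from B3LYP-D3(BJ)/def2-SVP to ωB97X-D/6-311+G(d,p)//B3LYP-D3(BJ)/def2-SVP raises the barrier, counted from the reactant at its lowest located minimum, by 4.5 kcal/mol.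

Solvent comes in last. For acetonitrile, at B3LYP-D3(BJ)/def2-SVP, in electronic energy, a conductor-like polarizable continuum model of acetonitrile in place of the gas phase lowers the barrier, counted from the reactant at its lowest located minimum, by 2.2 kcal/mol, and at B3LYP-D3(BJ)/def2-SVP, in electronic energy, the SMD (solvation model based on density) continuum model of acetonitrile in place of the gas phase lowers the barrier, counted from the reactant at its lowest located minimum, by 2.0 kcal/mol. For toluene, at B3LYP-D3(BJ)/def2-SVP, in electronic energy, the SMD (solvation model based on density) continuum model of toluene in place of the gas phase moves the barrier, counted from the reactant at its lowest located minimum, by 0.9 kcal/mol: the two values count as about the same.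

The step leads on to its products. The path closes with a -7.4 kcal/mol reaction energy at ωB97M-V/def2-TZVP//B3LYP-D3(BJ)/def2-SVP in the gas phase, in electronic energy, between the minima at the two ends of the path. The geometry's own level has a -11.0 kcal/mol reaction energy at B3LYP-D3(BJ)/def2-SVP in the gas phase, in electronic energy, between the minima at the two ends of the path. The calculation also gives a -3.1 kcal/mol reaction energy at ωB97M-V/def2-TZVP//B3LYP-D3(BJ)/def2-SVP in the gas phase, in electronic energy, between the separate, relaxed molecules of the two sides. The blind forecast of -17.0 kcal/mol for the reaction energy in electronic energy between the separate, relaxed molecules of the two sides at ωB97M-V/def2-TZVP//B3LYP-D3(BJ)/def2-SVP in the gas phase came out 13.9 kcal/mol too low.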